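The 4-chlorophenyl member: `C[C:4]#[N+:3][C-:2](c1ccc(Cl)cc1)[CH:1]=[CH2:5]>>C[C:4]1=[N:3][C:2](c2ccc(Cl)cc2)=[CH:1][CH2:5]1`

The methoxy member: `CO[C-:2]([CH:1]=[CH2:5])[N+:3]#[C:4]C>>CO[C:2]1=[CH:1][CH2:5][C:4](C)=[N:3]1`

The pair shown is made of two reactions of a single class: each time, from left to right as drawn, a 1,5-electrocyclisation of a C-vinyl nitrile ylide.

Same skeleton in both reactions: a five-atom chain C5, C1, C2, N3, C4, with a methyl group on C4. The left-hand side of each is an open-chain nitrile ylide: C5 is a terminal methylene, double-bonded to C1; C1 is single-bonded to C2; C2 carries a formal negative charge and is joined to N3; N3 carries a formal positive charge and is triple-bonded to C4. The right-hand side of each is a five-membered ring of C4, N3, C2, C1 and C5, with no formal charges. What the right-hand side has and the left-hand side lacks: the new bond C4-C5, which closes the ring. C1-C5 drops to a single bond and C2-C1 rises to a double bond. C4-N3 is triple on the left-hand side and double on the right-hand side. No bond is gone outright. The one change of group: the 4-chlorophenyl member has its 4-chlorophenyl ring on C2, bonded through a ring carbon, and the methoxy member has its methoxy group there, bonded through oxygen. On both sides the group stands on C2, an atom whose bonds change. C2 is bonded to neither C4 nor C5.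

Which member has the lower, that is the more negative, reaction energy is said only for differences above 1.0 kcal/mol; for both members the reaction energy is taken between the reactant and the product, each at its lowest located minimum, right-hand side less left-hand side; only the kind of energy changes; level and medium stay B3LYP-D3(BJ)/def2-SVP and the gas phase; the structures of reactants and products were optimised once, at B3LYP-D3(BJ)/def2-SVP, and their harmonic frequencies come from that level too; each free energy is that of ideal gases at 1 atm and 298.15 K.

For the reaction energy in electronic energy the calculation returns -43.2 kcal/mol for the 4-chlorophenyl member and -45.8 kcal/mol for the methoxy member: the methoxy member is lower in reaction energy by 2.6 kcal/mol.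

Taken in free energy, the reaction energy is -39.8 kcal/mol in the 4-chlorophenyl member's case and -41.8 kcal/mol in the methoxy member's, so that the methoxy member lies 2.0 kcal/mol lower.

Subtracting the 4-chlorophenyl member's reaction energy from the methoxy member's gives the energy of a formal exchange: the methoxy member's reaction forwards, the 4-chlorophenyl member's backwards.

The shifts from electronic energy to free energy are +3.4 kcal/mol (the 4-chlorophenyl member) and +4.0 kcal/mol (the methoxy member); the difference reads -2.6 kcal/mol in electronic energy and -2.0 kcal/mol in free energy and so changes by 0.6 kcal/mol.

Within the class (121 counted pairs from 108 reactions), the median shift of a reaction energy is 3.9 kcal/mol in size, the median change of a difference 0.7 kcal/mol; eight in ten differences change by 1.1 kcal/mol or less; for the 82 pairs that can be ranked in electronic energy, the ranking in free energy is the same in 79, reversed in none and too close to call in 3; the pairs counted for the class include this pair.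

On a further pair from this class, take the difference in free energy to be its value in electronic energy: within 1.1 kcal/mol of that value eight times out of ten; the ranking is kept in 79 of 82 ranked pairs; one reaction energy alone shifts by 3.9 kcal/mol in the median, at least double the 0.7 kcal/mol of a difference; the accuracy of the harmonic treatment is not what these counts test.

The rule, applied to this pair, misses by 0.6 kcal/mol, within the 1.1 kcal/mol allowed; in electronic energy as in free energy, the lower reaction energy belongs to the methoxy member.

How often such an estimate holds was counted on some computed cases of the class; for further cases it may hold less often.

The electronic reaction energies are better taken from ωB97M-V/def2-TZVP, which on the same geometries gives -52.4 kcal/mol for the 4-chlorophenyl member and -54.4 kcal/mol for the methoxy member.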